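`O=C[C:1]1([C:7](=O)[N:2]=[N+:9]=[N-:6])CC1>>[N:6]#[N:9].O=C[C:1]1([N:2]=[C:7]=O)CC1`

`O=[C:7]([N:2]=[N+:9]=[N-:6])[C:1]1(c2cc(F)cc(F)c2)CC1>>[N:6]#[N:9].O=[C:7]=[N:2][C:1]1(c2cc(F)cc(F)c2)CC1`

Taken from left to right as drawn, the one reaction is a Curtius rearrangement and so is the other.

Common to the formyl member and the 3,5-difluorophenyl member is a three-membered carbon ring, drawn intact on both sides, with two substituents on one ring carbon. That ring carbon is C1 in each drawing. On the left-hand side of each member stands one molecule, an acyl azide: C1 carries the carbonyl carbon C7, C7 carries N2, and the chain runs on from N2 through N9 to the terminal N6. On the right-hand side stand two molecules. One is dinitrogen, made of N9 and N6. The other is an isocyanate, in which C1 carries N2 and N2 is joined to C7, with the oxygen on C7 at the end of the chain. C1-N2 forms as a new bond. C1-C7 breaks, and N2-N9 breaks as well. In the same drawings C7-N2 rises to a double bond, and N9-N6 rises to a triple bond. One group differs between the two: a formyl group in the formyl member, a 3,5-difluorophenyl group in the 3,5-difluorophenyl member. On the left-hand side this group is bonded directly to C1, an atom whose bonds change, and shares that atom with C7. On the right-hand side it is again bonded directly to C1, which now carries N2.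

Both reaction energies are defined alike: the difference between the separate, relaxed molecules of the two sides, with the left-hand side subtracted; a difference of 1.0 kcal/mol or less is too close to call; above that, the lower reaction energy is the more negative or less positive one; reactants and products keep the structures optimised at B3LYP-D3(BJ)/def2-SVP, at whichever level their energy is computed; what is compared throughout is the electronic reaction energy in the gas phase. At B3LYP/def2-SVP the reaction energy of the formyl member is -46.2 kcal/mol and that of the 3,5-difluorophenyl member -44.1 kcal/mol: a difference of 2.1 kcal/mol, and the formyl member lies lower. At B3LYP-D3(BJ)/def2-SVP, -43.1 kcal/mol is computed as the reaction energy of the formyl member, -40.6 kcal/mol as that of the 3,5-difluorophenyl member; the two differ by 2.5 kcal/mol, with the formyl member the lower. On paper, the 3,5-difluorophenyl member's reaction forwards and the formyl member's backwards add up to an exchange, whose energy is the 3,5-difluorophenyl member's reaction energy less the formyl member's. Putting B3LYP-D3(BJ)/def2-SVP in place of B3LYP/def2-SVP shifts the formyl member's reaction energy by +3.1 kcal/mol and the 3,5-difluorophenyl member's by +3.5 kcal/mol; that takes the difference from +2.1 kcal/mol to +2.5 kcal/mol: a change of 0.4 kcal/mol. For this class the count runs over 297 pairs, which draw on 203 reactions: a reaction energy shifts by 3.1 kcal/mol in the median, a difference by 0.3 kcal/mol (sizes only); eight in ten differences change by 1.0 kcal/mol at most; 145 pairs can be ranked at B3LYP/def2-SVP, and at B3LYP-D3(BJ)/def2-SVP the ranking is unchanged in 126, reversed in none and lost, as too close, in 19; this pair is part of that count. If a further pair from the class is to be judged, the difference at B3LYP-D3(BJ)/def2-SVP can be put equal to the one at B3LYP/def2-SVP, a rule that is off by 1.0 kcal/mol or less eight times out of ten; the ranking is kept in 126 of 145 ranked pairs; single reaction energies are shifted at least twice as much, 3.1 kcal/mol against 0.3 kcal/mol in the median; the 1.0 kcal/mol reflects how the differences scatter, not how accurate either level is. This pair: a change of 0.4 kcal/mol in the difference, within the 1.0 kcal/mol that covers eight pairs in ten; at B3LYP/def2-SVP as at B3LYP-D3(BJ)/def2-SVP, the lower reaction energy belongs to the formyl member.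

How often such an estimate holds was counted on some computed cases of the class; for further cases it may hold less often.

B3LYP-D3(BJ)/def2-SVP puts the reaction energies too high: on the same geometries ωB97M-V/def2-TZVP gives -52.1 kcal/mol for the formyl member and -49.8 kcal/mol for the 3,5-difluorophenyl member.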